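In `CC(N)/[C:9](C)=[CH:6]/[N:1]=[CH:4]\C>>C[C@H](N)[C@:9]1(C)/[N+:1](=[CH:4]/C)[CH-:6]1`, the reacting carbon C9 carries a methyl group and a side-chain carbon that bears an amino group, a hydrogen and a methyl group of its own, and C6 carries one hydrogen and N1. N1 has no hydrogen on it, and C4, its partner in the carbon-nitrogen double bond, carries one hydrogen and a methyl group. The bonds that change in this step: a carbon-nitrogen bond forms and a carbon-carbon double bond becomes a single bond; the members of its class, steps that start from one molecule, drawn from a public data set and recomputed here, share this pattern. Of a structure only the changing bonds, and which of them have an atom in common, decide on membership; 10 non-hydrogen atoms is the largest member's size. The reactant is a neutral open chain with no ring and no formal charge, and a single bond joins its two double bonds, C9-C6 and C4-N1. Both double bonds are drawn with a defined geometry. In the step, C9-N1 forms, and C9-C6 drops to a single bond. N1 is already bonded to C6, so the new bond closes a three-membered ring of C9, C6 and N1. In the product, N1 bears a formal positive charge and has C9, C6 and C4 as neighbours. C6 bears a formal negative charge and one hydrogen, and the two opposite charges stand on adjacent ring atoms. C9 is now a ring carbon with four non-hydrogen neighbours: N1, C6, the methyl group and the side-chain carbon. It is drawn as a stereocentre, as is the side-chain carbon. One level throughout, B3LYP-D3(BJ)/def2-SVP, geometries and harmonic frequencies included; 298.15 K, an ideal gas at 1 atm; in this class one molecule passes through the saddle point; each barrier is taken from the minimum at the reactant end of the path. A Gibbs free energy of activation adds to the electronic barrier the changes in zero-point energy, thermal enthalpy and, times minus the temperature, entropy. A correction of -1.0 kcal/mol leads from this step's barrier of 62.6 kcal/mol in electronic energy to 61.6 kcal/mol in free energy. In the 77 steps counted for this class the median correction is -1.3 kcal/mol, four in five from -2.6 kcal/mol to 0.0 kcal/mol; this step's correction lies inside that range. An estimate for a further step of the class: its electronic barrier with 1.3 kcal/mol taken off, give or take 1.3 kcal/mol; at least four counted steps in five bear that out. Here: 61.3 kcal/mol with the median correction, 61.6 kcal/mol by the calculation: 0.3 kcal/mol apart, inside the margin.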